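In `C[N:2](C)[CH:1]1C[CH:8]=[N:5][O:7]1` the dimethylamino nitrogen N2 sits on C1, a ring carbon that also carries the ring oxygen O7. Across the five-membered ring, C8 is drawn with a double bond to N5, and N5 is in turn bonded to O7; one methylene carbon links C1 and C8. In the product `C[N:2](C)[C@H:8]1C[CH-:1][O+:7]=[N:5]1` the dimethylamino group stands on C8, while C1 is drawn with a negative formal charge next to a positively charged O7. Reading one drawing against the other, C1-N2 breaks and N2-C8 forms, so the amino group moves from one ring carbon to the other while the ring itself stays closed. At the saddle point the reacting atoms form a ring of four atoms.

The saddle point and the minima on both sides of it were optimised at B3LYP-D3(BJ)/def2-SVP; every other level discussed below is a single point on those geometries. Two questions are open. How high is the barrier for this migration? And by how much does that number move when the level is changed?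

As to the convention, barriers are counted from the minimum at the reactant end of the path; unless something else is named they are given in electronic energy, in the gas phase, at B3LYP-D3(BJ)/def2-SVP. For the geometry's own level the calculation gives a 68.6 kcal/mol barrier in electronic energy above the minimum at the reactant end of the path at B3LYP-D3(BJ)/def2-SVP in the gas phase. Without the dispersion term the calculation gives a 69.6 kcal/mol barrier in electronic energy above the minimum at the reactant end of the path at B3LYP/def2-SVP//B3LYP-D3(BJ)/def2-SVP in the gas phase. The third level gives a 70.9 kcal/mol barrier in electronic energy above the minimum at the reactant end of the path at ωB97M-V/def2-TZVP//B3LYP-D3(BJ)/def2-SVP in the gas phase.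

The reaction energies are taken in the same order of levels. The calculation gives a 46.7 kcal/mol reaction energy in electronic energy between the minima at the two ends of the path at B3LYP-D3(BJ)/def2-SVP in the gas phase. Next comes a 46.9 kcal/mol reaction energy in electronic energy between the minima at the two ends of the path at B3LYP/def2-SVP//B3LYP-D3(BJ)/def2-SVP in the gas phase. The third value is a 51.3 kcal/mol reaction energy in electronic energy between the minima at the two ends of the path at ωB97M-V/def2-TZVP//B3LYP-D3(BJ)/def2-SVP in the gas phase.

What remains is the shift of the barrier against the geometry's own level, for this one saddle point only. According to the calculation, going from B3LYP-D3(BJ)/def2-SVP to B3LYP/def2-SVP//B3LYP-D3(BJ)/def2-SVP, in electronic energy in the gas phase, raises the barrier, counted from the minimum at the reactant end of the path, by 1.1 kcal/mol. For the other level, going from B3LYP-D3(BJ)/def2-SVP to ωB97M-V/def2-TZVP//B3LYP-D3(BJ)/def2-SVP, in electronic energy in the gas phase, raises the barrier, counted from the minimum at the reactant end of the path, by 2.3 kcal/mol.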